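What is the barrier of this step, and which number does that word stand for?

In `Fc1c(F)c(F)c([C:6]#[N+:5][CH2-:9])c(F)c1F.CN(C)C(=O)[C:4]#[N:3]>>CN(C)C(=O)[C:4]1=[N:3][CH2:9][N:5]=[C:6]1c1c(F)c(F)c(F)c(F)c1F`, C6 carries a pentafluorophenyl ring and its neighbour N5 carries the methylene end C9, while in the other molecule C4 carries the dimethylamide group and is triple-bonded to N3. N5 bears a formal positive charge and C9 a formal negative charge. The bonds C6-C4 and C9-N3 form in this step, and C4-N3 and C6-N5 each go from a triple bond as drawn to a double bond as drawn. The product holds a five-membered ring, with the dimethylamide group and the pentafluorophenyl ring on adjacent ring carbons.

The step drawn here, read from left to right, is a 1,3-dipolar cycloaddition of a nitrile ylide to a cyano group.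

The path from the two molecules to this ring passes a saddle point. How high does that point stand? In which kind of energy is the height given, and from which starting point is it counted?

What follows is electronic energy at ωB97M-V/def2-TZVP on geometries from B3LYP-D3(BJ)/def2-SVP in the gas phase, with each barrier counted from the separated molecules, wherever nothing else is named. The calculation finds a barrier that comes to 2.7 kcal/mol above the separated molecules, in electronic energy at ωB97M-V/def2-TZVP//B3LYP-D3(BJ)/def2-SVP in the gas phase. This is one number among several for the same saddle point. Where does that point stand in the other kinds of energy?

Zero-point energy is the next entry, and with it the step shows a barrier that comes to 4.0 kcal/mol above the separated molecules, in electronic energy with zero-point energy at ωB97M-V/def2-TZVP//B3LYP-D3(BJ)/def2-SVP in the gas phase. Enthalpy comes after that, with a barrier that comes to 3.6 kcal/mol above the separated molecules, in enthalpy at ωB97M-V/def2-TZVP//B3LYP-D3(BJ)/def2-SVP in the gas phase.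

The free energy of activation is the free energy of the saddle point minus that of the starting point, at a given temperature and standard state. In the harmonic treatment the step has a barrier that comes to 17.2 kcal/mol above the separated molecules, in free energy (harmonic, 1 atm) at ωB97M-V/def2-TZVP//B3LYP-D3(BJ)/def2-SVP in the gas phase. The low modes are the next choice, and their treatment after Grimme brings a barrier that comes to 18.6 kcal/mol above the separated molecules, in free energy (low modes after Grimme, 1 atm) at ωB97M-V/def2-TZVP//B3LYP-D3(BJ)/def2-SVP in the gas phase. The standard state is the remaining choice. Harmonic modes in the new standard state yield a barrier that comes to 15.3 kcal/mol above the separated molecules, in free energy (harmonic, 1 M) at ωB97M-V/def2-TZVP//B3LYP-D3(BJ)/def2-SVP in the gas phase. The low modes after Grimme in that same standard state yield a barrier that comes to 16.7 kcal/mol above the separated molecules, in free energy (low modes after Grimme, 1 M) at ωB97M-V/def2-TZVP//B3LYP-D3(BJ)/def2-SVP in the gas phase.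

All of these heights count from the separated molecules. The two partners also form a complex, and this minimum at the reactant end of the path is a starting point of its own. What is the height of the saddle point above it? From the complex the step has a barrier that comes to 13.4 kcal/mol above the complex of the two partners, in electronic energy at ωB97M-V/def2-TZVP//B3LYP-D3(BJ)/def2-SVP in the gas phase. In free energy the same zero yields a barrier that comes to 14.4 kcal/mol above the complex of the two partners, in free energy (harmonic, 1 atm) at ωB97M-V/def2-TZVP//B3LYP-D3(BJ)/def2-SVP in the gas phase.

How far apart do the two zeros lie? Counted from the complex of the two partners the barrier in electronic energy at B3LYP-D3(BJ)/def2-SVP in the gas phase is 14.1 kcal/mol higher than counted from the separated molecules. Keep basis-set superposition in mind: with a double-zeta basis, partners that sit close use each other's basis functions, so the complex and the saddle point both come out a few kcal/mol too low relative to the separated molecules.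

Where does the step lead? The step has a reaction energy of -50.6 kcal/mol between the minima at the two ends of the path, in electronic energy at B3LYP-D3(BJ)/def2-SVP in the gas phase. The path shows a reaction energy of -57.7 kcal/mol between the minima at the two ends of the path, in electronic energy at ωB97M-V/def2-TZVP//B3LYP-D3(BJ)/def2-SVP in the gas phase.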